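Which bonds form and which break in each of two reactions? The first reaction is `CC1N[C:3](C)(C)[C:2]1=O.[OH2:9]>>CC(N[CH:3](C)C)[C:2](=O)[OH:9]`, and the second reaction is `C[N:7]=[O:6].C[C:8](O)=[O:1]>>C[N:7]1[O:6][C:8](C)(O)[O:1]1`.

Start with the ring ketone and water. C3-H9 forms and C2-O9 forms. O9-H9 breaks and C3-C2 breaks. Two bonds form here and two bonds break.

Nitrosomethane and acetic acid come next. N7-O1 forms and O6-C8 forms. N7-O6 drops to a single bond, and C8-O1 drops to a single bond. Two bonds form in this drawing, and none breaks.

Now the ring ketone in detail. It is a four-membered ring of three carbons and one nitrogen. C2 carries the ketone oxygen and stands between C3 and the ring carbon that bears one methyl group and one hydrogen. C3 carries two methyl groups and is bonded to the nitrogen, which carries a hydrogen of its own.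

Water brings O9 and H9 into the reaction. O9 ends on C2, and H9 ends on C3.

The ring is gone in the product, and the nitrogen now links two separate carbon groups. C3, with its two methyl groups and the former H9, has become an isopropyl group on the nitrogen. C2, with its ketone oxygen and O9, has become a carboxylic acid group, attached to the carbon that bears the methyl group. The product is an amino acid with an isopropyl group on its nitrogen, and the acid group is the new feature at the end of the drawing.

The reacting atoms C3, C2, O9 and H9 form a ring of four atoms at the transition state. That ring shares C3 and C2 with the drawn ring of the ketone.

Nitrosomethane is a methyl group on N7, with O6 double-bonded to N7. Acetic acid has a methyl group and a hydroxyl group on C8, with O1 double-bonded to C8.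

The product of these two holds a four-membered ring of one nitrogen, one carbon and two oxygens. Going round it, N7 is bonded to O6, O6 to C8, C8 to O1, and O1 back to N7. C8 now carries four single bonds: to its methyl group, to its hydroxyl group, to O6 and to O1. N7 carries its methyl group, O6 and O1. A ring stands at the end of a drawing that begins without any ring.

The reacting atoms N7, O6, C8 and O1 form a ring of four atoms at the transition state, and these same four atoms make up the ring of the product.

The two drawings have some things in common. In each, a carbon that starts with a double bond to oxygen takes on a new bond to a further oxygen. In each, two bonds form, and four atoms react.

They part in much else. One drawing opens a ring and ends with a chain; the other closes a ring. One keeps a carbon-oxygen double bond at its reacting carbon, and the other ends with single bonds there. A nitrogen stands among the reacting atoms of the second reaction, while the nitrogen of the first reaction stays outside the changing bonds.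

The hydrogen atoms come last. H9 moves from O9 to C3 in the drawing of the ketone. Every hydrogen of nitrosomethane and acetic acid stays on the atom that carried it, the hydroxyl hydrogen included.

Laid next to each other, one or more of the bonds that form or break in the first reaction end at a hydrogen atom, in the second reaction none does; both start from two molecules and end as one; the two are paired because their electronic barriers lie within 5.0 kcal/mol, their heavy atoms within three, they share no molecule and are not of one class.

The level is ωB97M-V/def2-TZVP on geometries from B3LYP-D3(BJ)/def2-SVP in the gas phase throughout; each barrier is counted from the separated molecules. Zero-point and thermal terms come from a frequency calculation at B3LYP-D3(BJ)/def2-SVP, at 298.15 K.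

The first reaction's barrier in kcal/mol: electronic energy 56.5; with zero-point energy 55.8; enthalpy 54.5; free energy (harmonic, 1 atm) 66.0; free energy (low modes after Grimme, 1 M) 64.0.

The second reaction's barrier in kcal/mol: electronic energy 57.2; with zero-point energy 58.3; enthalpy 57.3; free energy (harmonic, 1 atm) 71.0; free energy (low modes after Grimme, 1 M) 69.0.

From 1 atm to 1 M both free-energy barriers fall by 1.9 kcal/mol at 298.15 K (RT ln 24.46): in each reaction two molecules become one saddle point. Apart from the standard state, the last step moves the first reaction's barrier by -0.1 and the second's by -0.1 kcal/mol: the low modes' treatment after Grimme.

The two barriers, within 1.0 kcal/mol of each other in electronic energy, lie 5.0 kcal/mol apart in free energy (low modes after Grimme, 1 M), the second reaction's the higher. Step by step, the first reaction's barrier less the second's changes by -1.8 with zero-point energy, by -0.3 on the way to enthalpy, by -2.2 on the way to free energy and by 0.0 kcal/mol in the last step: together -4.3 kcal/mol, from -0.7 kcal/mol in electronic energy to -5.0 kcal/mol in free energy (low modes after Grimme, 1 M); a plus raises the first reaction's barrier against the second's. Of the four steps the step to free energy moves the gap most; among pairs of this kind (a hydrogen at the changing bonds in one reaction alone; both from two molecules to one) chosen as this one is, computed alike, in which one step leads at all, it is that step in 42 of every 100. Going from enthalpy to free energy (harmonic, 1 atm) moves the second reaction's barrier by +13.7 and the first reaction's by +11.5 kcal/mol: the second reaction's step is the higher by 2.2 kcal/mol. The first reaction: translation +10.2, rotation +2.9, vibrations -1.6 kcal/mol: together the step of +11.5 kcal/mol from enthalpy to free energy (harmonic, 1 atm). Of the second reaction's step of +13.7 kcal/mol from enthalpy to free energy (harmonic, 1 atm), translation gives +10.6, rotation +5.4, the vibrations -2.3 kcal/mol. From the motion of whole molecules (translation and rotation) come 2.9 kcal/mol between the two steps, and 0.7 kcal/mol of that is taken back by the vibrations; in 82 of 100 pairs of this kind in which this step leads the larger of the two differences comes from the motion of whole molecules. As in 67 of 100 pairs of this kind, the reaction with a hydrogen among the atoms whose bonds form or break has the lower zero-point step; this share is counted over all pairs of the kind, and asks only which zero-point step is the lower.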